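How close can a forecast made from the drawn structures alone come to the calculated transition state of this step?

Let us begin with what the forecaster had in hand: the structures, the bonds that change, the level, the medium and the question, and no number of the calculation. The reaction lay in front of it as `c1ccc([C:6]#[N+:4][S-:7])cc1.CC(C)[C:5]#[C:3]C>>CC(C)[c:5]1[c:6](-c2ccccc2)[n:4][s:7][c:3]1C`.

The step drawn here, read from left to right, is a 1,3-dipolar cycloaddition of a nitrile sulfide to an alkyne.

Partner A is `[S-:7][N+:4]#[C:6]c1ccccc1`, which bears N4, C6 and S7, and partner B is `C[C:3]#[C:5]C(C)C`, which bears C3 and C5.

Read the drawing atom by atom. C6 carries the phenyl group and is joined to N4, and N4 is joined to S7. In the alkyne, C5 carries the isopropyl group and C3 the methyl group. The two new bonds are C6-C5 and S7-C3. The product holds a five-membered ring.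

The forecaster reasoned that the step would run strongly downhill with no bond to break, so the transition state should be early and both new bonds should still be long. It pictured sulfur as a large, diffuse end, so the S7-C3 distance should be noticeably longer than the C6-C5 distance. The forecaster judged a dialkyl alkyne to be an unactivated partner, so the barrier should be more than a small one. It reasoned that the phenyl group should stabilise partner A slightly, and it thought that this should add to the barrier.

Now to the calculation, and to the geometry of the saddle point. The optimised structure has a single imaginary frequency of 353i cm-1, and the path has a single stage.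

Take the carbon-carbon contact. The saddle point places C6-C5 at 2.33 Å at the transition state. The forecast of 2.25 Å for C6-C5 came out 0.08 Å too short, which counts as a hit.

At the sulfur end, the computed structure has S7-C3 at 2.71 Å. The forecast of 2.55 Å for S7-C3 came out 0.16 Å too short.

The product carries C6-C5 at 1.45 Å at the product end of the path and S7-C3 at 1.73 Å.

Lengths are one measure of progress, and bond orders are another. Bond orders are Wiberg bond orders in the IAO basis and charges are IAO charges, at B3LYP-D3(BJ)/def2-SVP. The saddle point has a C6-C5 bond order of 0.23 at the transition state and an S7-C3 bond order of 0.23. The two old multiple bonds stand at a C6-N4 bond order of 2.17 and a C5-C3 bond order of 2.53. On average the two forming bonds stand at 19% of their change in bond order. At the transition state, S7-C3 and C6-C5 are about equally far along. The blind forecast that the transition state would be early holds: the transition state is early.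

That leaves the energy, so we need the ground rules for it. What follows is enthalpy at ωB97M-V/def2-TZVP on geometries from B3LYP-D3(BJ)/def2-SVP in the gas phase, with each barrier counted from the complex of the two partners, wherever nothing else is named.

Start with the frontier orbitals of the two partners. Partner A has the HOMO of partner A at -5.7 eV at B3LYP-D3(BJ)/def2-SVP and the LUMO of partner A at -1.9 eV at B3LYP-D3(BJ)/def2-SVP. Partner B has the HOMO of partner B at -6.8 eV at B3LYP-D3(BJ)/def2-SVP and the LUMO of partner B at 1.2 eV at B3LYP-D3(BJ)/def2-SVP. The gap from the HOMO of partner A to the LUMO of partner B at B3LYP-D3(BJ)/def2-SVP, 7.0 eV, is larger than the gap from the HOMO of partner B to the LUMO of partner A at B3LYP-D3(BJ)/def2-SVP, 4.8 eV.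

Next comes the cost of bending the two molecules into shape, set against what they gain from each other. The 15.0 kcal/mol of electronic energy to distort partner A, the 12.3 kcal/mol of electronic energy to distort partner B and the electronic interaction energy of -17.0 kcal/mol between them add up to the barrier of 10.3 kcal/mol in electronic energy above the separated molecules at B3LYP-D3(BJ)/def2-SVP in the gas phase. The electronic distortion energy of partner A at B3LYP-D3(BJ)/def2-SVP in the gas phase, 15.0 kcal/mol, is larger than that of partner B, 12.3 kcal/mol.

Across the whole step, the calculation arrives at a reaction energy of -72.0 kcal/mol between the minima at the two ends of the path, in enthalpy at ωB97M-V/def2-TZVP//B3LYP-D3(BJ)/def2-SVP in the gas phase.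

Last comes the height of the pass itself, where the calculation gives a barrier that comes to 20.2 kcal/mol above the complex of the two partners, in enthalpy at ωB97M-V/def2-TZVP//B3LYP-D3(BJ)/def2-SVP in the gas phase. The blind forecast of 17.0 kcal/mol for the barrier in enthalpy above the complex of the two partners at ωB97M-V/def2-TZVP//B3LYP-D3(BJ)/def2-SVP in the gas phase came out 3.2 kcal/mol too low.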